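In `C[B:6](C)[CH2:8]/[CH:4]=[CH:5]/Cl>>C[B:6](C)[C@H:5](Cl)[CH:4]=[CH2:8]` the bond to be made is B6-C5 and the bond to be broken is B6-C8. The step drawn here, read from left to right, is a 1,3-borotropic shift of an allylboron compound.

What are the two molecules? The reactant `C[B:6](C)[CH2:8]/[CH:4]=[CH:5]/Cl` is an open chain of three carbons, C8, C4 and C5, with boron on one end and chlorine on the other. C8 is a methylene carbon joined to B6 and, by a single bond, to C4, while C4 and C5 are joined by a double bond. The product `[CH2:8]=[CH:4][C@@H:5](Cl)[B:6](C)C` holds the same atoms in a new arrangement: B6 and the chlorine now stand on the one carbon C5, and the chain ends in a terminal methylene carbon, C8. As drawn, C5 is a stereocentre in the product, bearing boron, chlorine, hydrogen and C4.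

What happens to the bonds? One bond forms, B6-C5, and one breaks, B6-C8. In the same step the carbon chain rearranges: C8-C4 rises to a double bond, and C4-C5 drops to a single bond. The boron atom thus passes from one end of the three-carbon chain to the other, and the double bond shifts by one position along that chain.

What do the reacting atoms bear? B6 bears two methyl groups in reactant and product alike, and neither of these groups takes part in the bonds that change. With C8 or C5 as its third neighbour, B6 has three carbon neighbours on both sides of the arrow, and neither structure is drawn with a formal charge. C5 bears the chlorine and one hydrogen on both sides, and this chlorine is the one substituent on the chain apart from boron. The double bond of the reactant is drawn trans, with C8 and the chlorine across from each other. C4, the middle carbon, bears one hydrogen, and C8 bears two hydrogens.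

Counted from the minimum at the reactant end of the path, the energies are electronic, at B3LYP-D3(BJ)/def2-SVP in the gas phase; how far a bond has come is measured by the share made of its change in Wiberg bond order from end to end of the path. 16.3 kcal/mol is the barrier, -1.4 kcal/mol the reaction energy. The saddle point in numbers: B6-C5 1.78 Å (bond order 0.62) and B6-C8 1.87 Å (bond order 0.54).

On the mean the two forming and breaking bonds have come 54% of their way at the saddle point; the 135 steps of its class computed alike show a median of 54%, eight of ten between 49% and 59%: this step lies inside that span. Up to a reaction energy of +4.5 kcal/mol, their median, these steps make up the less uphill half, with saddle points at a median of 52%; the other half at 54%: 2 points apart, the less uphill half the less far along, but step by step the tie is weak (a correlation of +0.49 between reaction energy and progress; under +0.50): in this class the two halves do not part clearly; this step is of the less uphill half. Taken class by class, 154 classes computed alike: the classes' saddle points lie at a median of 26% in the third with the most downhill median reaction energies (-108.0 kcal/mol to -35.0 kcal/mol), 39% in the middle third, 51% in the third at the uphill end (-10.0 kcal/mol to +38.3 kcal/mol); this step's class, at +4.5 kcal/mol, belongs to the last third; for related steps textbooks know this direction, the more downhill the earlier the saddle point, as the Hammond postulate. Eight of ten or more of the steps of this step's class keep within 5 points of its median; allow for as much on a next step of the class.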